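Start with the drawing, and put your finger on the reacting atoms of the ethyl member: `CC[N+:6](=[CH2:3])[O-:8].O=C/[CH:2]=[CH:4]/C(F)(F)F>>CC[N:6]1[CH2:3][C@H:2](C=O)[C@@H:4](C(F)(F)F)[O:8]1`. What sits on them? In the dipole, `CC[N+:6](=[CH2:3])[O-:8]`, the middle atom N6 carries the ethyl group, with the methylene end C3 on one side and the oxygen O8 on the other. In the alkene, `O=C/[CH:2]=[CH:4]/C(F)(F)F`, C2 bears the formyl group and C4 bears the trifluoromethyl group. Which bonds change? Two bonds form in the same step, C3-C2 and O8-C4, and the reacting atoms form a ring of five atoms. C3-N6 drops to a single bond. C2-C4 drops to a single bond as well.

Now compare the four members. The alkene is the same in all of them. Only the group on N6 changes: you have ethyl as above, allyl in `C=CC[N+:6](=[CH2:3])[O-:8]`, (methoxycarbonyl)methyl in `[CH2:3]=[N+:6]([O-:8])CC(=O)OC` and cyclopropyl in `[CH2:3]=[N+:6]([O-:8])C1CC1`. Where does that group sit? It is bonded to N6, the atom between C3 and O8, and it takes part in neither new bond. How would you sort the members? Three attach through a methylene carbon: ethyl ends in a methyl group, allyl in a vinyl arm and (methoxycarbonyl)methyl in an ester group. The cyclopropyl member attaches through a carbon of a three-membered ring.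

What would you forecast from these drawings alone? The forecaster reasoned that the formyl and trifluoromethyl groups would pull density from the alkene, and that the dipole would act as the electron-rich partner. The forecaster reasoned that anything feeding density to the dipole should lower the barrier. It reasoned that the cyclopropyl group would donate through its bent ring bonds and give the lowest barrier of the four. The plain donating ethyl group should come next. The forecaster thought that the allyl group would do slightly worse than ethyl, since its vinyl arm should withdraw a little. The forecaster expected that the ester in the (methoxycarbonyl)methyl group would pull density from the dipole and give the highest barrier.

Time for the calculation, and you need its convention: the level is ωB97M-V/def2-TZVP//B3LYP-D3(BJ)/def2-SVP in the gas phase, the energies are given in electronic energy and a barrier is counted from the separated molecules, unless something else is named. The blind forecast that the barriers would rise in the order the cyclopropyl member, the ethyl member, the allyl member and the (methoxycarbonyl)methyl member does not hold: in rising order of the barrier in electronic energy above the separated molecules at ωB97M-V/def2-TZVP//B3LYP-D3(BJ)/def2-SVP in the gas phase: the (methoxycarbonyl)methyl member, 0.7 kcal/mol, and the allyl member, 0.8 kcal/mol, about the same; the ethyl member, 2.2 kcal/mol; the cyclopropyl member, 4.3 kcal/mol. That leaves you with a range of 3.6 kcal/mol between the lowest and the highest value of the barrier in electronic energy above the separated molecules at ωB97M-V/def2-TZVP//B3LYP-D3(BJ)/def2-SVP in the gas phase in the series.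

Now the transition states, with one term settled: by bond order is meant the Wiberg bond order in the IAO basis, at B3LYP-D3(BJ)/def2-SVP. How long are the forming bonds there? Begin with C3-C2. In rising order of the length of C3-C2 at the transition state: the cyclopropyl member, 2.17 Å; the ethyl member, 2.23 Å, and the (methoxycarbonyl)methyl member, 2.24 Å, and the allyl member, 2.24 Å, about the same. For the other forming bond, O8-C4, the optimised structures have an O8-C4 distance of 1.89 Å at the transition state of the ethyl member and an O8-C4 distance of 1.88 Å at the transition state of the allyl member. The remaining two have an O8-C4 distance of 1.92 Å at the transition state of the (methoxycarbonyl)methyl member and an O8-C4 distance of 1.90 Å at the transition state of the cyclopropyl member.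

How far has the change in bond order come? The two forming bonds have made 40% of their change in bond order on average at the transition state of the ethyl member, and the two forming bonds have made 40% of their change in bond order on average at the transition state of the allyl member. The two forming bonds have made 38% of their change in bond order on average at the transition state of the (methoxycarbonyl)methyl member, and the two forming bonds have made 42% of their change in bond order on average at the transition state of the cyclopropyl member. What position on the path does that give each one? The transition state of the ethyl member is central, and the transition state of the allyl member is central. The transition state of the (methoxycarbonyl)methyl member is early, and the transition state of the cyclopropyl member is central.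

And how evenly do the two bonds change? The calculation finds a synchronicity of 0.84 at the transition state of the ethyl member and a synchronicity of 0.82 at the transition state of the allyl member. The remaining two have a synchronicity of 0.85 at the transition state of the (methoxycarbonyl)methyl member and a synchronicity of 0.89 at the transition state of the cyclopropyl member.

Now the reaction energies. In rising order of the reaction energy in electronic energy between the separate, relaxed molecules of the two sides at ωB97M-V/def2-TZVP//B3LYP-D3(BJ)/def2-SVP in the gas phase: the (methoxycarbonyl)methyl member, -38.1 kcal/mol; the allyl member, -36.1 kcal/mol; the cyclopropyl member, -34.7 kcal/mol, and the ethyl member, -34.6 kcal/mol, about the same. Does the reaction energy go along with the barrier here? Among the four members, in every pair that differs in both, the lower barrier in electronic energy above the separated molecules at ωB97M-V/def2-TZVP//B3LYP-D3(BJ)/def2-SVP in the gas phase goes with the lower reaction energy between the separate, relaxed molecules of the two sides; in one further pair the barrier differs though the reaction energy does not.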